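How far along its path does the saddle point lie in the reaction `Clc1ccc([C:5]2=[CH:1][C@H:10]3[CH:9]=[CH:6][C@@H:2]2[CH2:3][CH2:11]3)cc1>>Clc1ccc(-[c:5]2[cH:1][cH:10][cH:9][cH:6][cH:2]2)cc1.[CH2:3]=[CH2:11]`, and where does that stand among steps of its class?

Start with the bonds that have to be made and broken. Two bonds break, C10-C11 and C2-C3. No new bond forms between atoms that were apart; what remains is a change of order among atoms already joined. C10 and C2 are the two bridgehead carbons of the reactant, and C3 and C11 are the two methylene carbons of the saturated bridge that links them. The step drawn here, read from left to right, is a retro-Diels-Alder loss of an alkene from a bicyclooctadiene to an arene.

Now go through the reactant atom by atom. Three bridges join C10 to C2. One runs through C1 and C5, with C1-C5 drawn as a double bond. A second runs through C9 and C6, with C6-C9 drawn as a double bond. The third runs through C11 and C3, and all its bonds are single. Any two of these bridges make a six-membered ring with the bridgeheads, and the skeleton holds eight carbons.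

The six carbons C5, C1, C10, C9, C6 and C2 stay joined and end up as a benzene ring. C3 and C11 leave as ethene, which carries no substituent, and C3-C11 rises to a double bond. C10-C1, C10-C9, C5-C2 and C2-C6 each gain double-bond character. The bond orders of C1-C5 and C6-C9 go down to those of ring bonds in the arene.

What does the step bear at the reacting atoms? The one substituent on the skeleton is a para-chlorophenyl group, on C5. C5 is bonded to C2, so the aryl group stands next to the bridgehead of the breaking bond C2-C3. C1, the other carbon of that double bond, bears a hydrogen and is bonded to C10, the bridgehead of the breaking bond C10-C11. C2, C10, C6 and C9 bear one hydrogen each, and C3 and C11 bear two each. The aryl group stays on C5 throughout, and the product is a chlorobiphenyl, its two benzene rings joined through C5.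

Counted from the minimum at the reactant end of the path, the energies are electronic, at B3LYP-D3(BJ)/def2-SVP in the gas phase; how far a bond has come is measured by the share made of its change in Wiberg bond order from end to end of the path. This step's barrier is 29.3 kcal/mol and its reaction energy -5.2 kcal/mol. The saddle point in numbers: C10-C11 2.11 Å (bond order 0.47) and C2-C3 2.09 Å (bond order 0.49). There the two breaking bonds have come 50% of their way on the mean; in its class, 43 steps computed alike, the median is 50% and eight of ten lie between 49% and 50%: this step lies at the upper edge of that span, within a point of its end. Cut in two at their median reaction energy, -10.3 kcal/mol, these steps stand so: the more downhill half has its saddle points at a median of 49%, the other half at 50%: within a point of each other: in this class the two halves do not part; this step is of the less downhill half. Beside two other classes computed alike, from the most downhill on, each with its median reaction energy and the median of how far the bonds have come at its saddle points: a 1,3-dipolar cycloaddition of an azimine to an alkyne, 158 steps: -51.5 kcal/mol, 30%; this step's class, 43 steps: -10.3 kcal/mol, 50%; an ester pyrolysis (syn elimination of an acid from a carboxylic or carbonic ester), 54 steps: +9.6 kcal/mol, 53%. On a next step of this step's class allow for one point to either side of the class's median: eight of ten or more of its steps lie within that.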